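Question: what does the step `[N-:8]=[N+:7]=[O:9].CC(C)O[CH:2]=[C:6](C)C>>CC(C)O[C@H:2]1[N:8]=[N:7][O:9][C:6]1(C)C` do to its atoms and bonds, and what is its reaction energy?

The ring in which the bonds change has five atoms, C2, N8, N7, O9 and C6, and it stands closed in the product `CC(C)O[C@H]1N=NOC1(C)C`. The step drawn here, read from left to right, is a 1,3-dipolar cycloaddition of nitrous oxide to an alkene.

The left side has two molecules. Nitrous oxide, `[N-:8]=[N+:7]=[O:9]`, is a chain of three atoms, N8, N7 and O9, drawn with a negative formal charge on the terminal N8 and a positive formal charge on the middle atom N7. The alkene `C[C:6](C)=[CH:2]OC(C)C` has its double bond between C2 and C6; C2 bears one hydrogen and an isopropoxy group, attached through its ether oxygen, and C6 bears two methyl groups. The right side has one neutral molecule. Two bonds form. O9-C6 joins the oxygen end of nitrous oxide to the carbon with the two methyl groups, and N8-C2 joins the nitrogen end to the carbon with the isopropoxy group. C6-C2 drops to a single bond, and O9-N7 drops to a single bond. The formal charges on N8 and N7 are gone in the product. There C2 is a stereocentre, drawn with one configuration, while C6, with its two methyl groups, is none.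

For both reaction energies the reactant side's energy is taken off the product side's: a difference between the separate, relaxed molecules of the two sides; geometries, harmonic frequencies and energies are all computed at B3LYP-D3(BJ)/def2-SVP in the gas phase; throughout this class two molecules become one; 298.15 K, every species an ideal gas at 1 atm. The correction of this step is +14.9 kcal/mol: its reaction energy is -8.8 kcal/mol in electronic energy and 6.1 kcal/mol in free energy. +13.1 kcal/mol is the entropy term by itself: two freely moving molecules have become one, which trades translation and rotation for vibration; zero-point energy and thermal enthalpy make up the other +1.8 kcal/mol of the correction. Whatever the class, over 22,021 computed steps in which two molecules become one, the largest with 28 non-hydrogen atoms, around a median of +18.1 kcal/mol, four in five of the corrections lie from +16.1 kcal/mol to +19.7 kcal/mol; for a step whose class is not counted, that gives: electronic reaction energy plus 18.1 kcal/mol, margin 2.0 kcal/mol. The margin is too narrow for some kinds of joining, though, whose correction is only about 15 kcal/mol. +14.3 kcal/mol is the median correction of 152 counted steps of this one class; four in five of them lie from +13.6 kcal/mol to +15.3 kcal/mol; the step told here stands inside that range. For a further step of the class: add 14.3 kcal/mol to its electronic reaction energy to obtain the one in free energy; margin 1.0 kcal/mol, that range's farthest reach from its median; the margins told here describe the correction's spread, not the reaction energy's accuracy. Worked on this step, the rule by the count of molecules gives 9.3 kcal/mol; computed: 6.1 kcal/mol; 3.2 kcal/mol apart, outside the count's margin of 2.0 kcal/mol. By the class's rule the estimate is -8.8 kcal/mol plus 14.3 kcal/mol, or 5.5 kcal/mol: a gap of 0.6 kcal/mol to the computed 6.1 kcal/mol, inside that rule's margin of 1.0 kcal/mol; here the class's rule comes nearer.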